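Which bonds form and which break? I take the drawing: `C1O[CH2:9][C@H:11]2[O:13][C@@H:10]12>>C(O[CH:9]=[CH2:11])[CH:10]=[O:13]`. I call this the first reaction. The reactant is `C1O[CH2:9][C@H:11]2[O:13][C@@H:10]12`. I read it slowly. It holds two fused rings. One is a ring of five atoms: an ether oxygen, two methylene groups and two methine carbons. The other is a ring of three atoms, an epoxide, made of those two methine carbons and a second oxygen. The epoxide atoms are C11, O13 and C10. C9 is the methylene carbon between the ether oxygen and C11. H9 sits on C9.

Now the changes. C9-H9 breaks. C11-H9 forms. That is a hydrogen moving from one carbon to its neighbour. C11-C10 breaks. C11-O13 breaks. I count: one bond forms, three bonds break. Both rings are open now. What do the freed valences do? C9-C11 rises to a double bond. O13-C10 rises to a double bond. I check this against the product, `C(O[CH:9]=[CH2:11])[CH:10]=[O:13]`. C9 and C11 are a vinyl group on the ether oxygen. C10 and O13 are an aldehyde group. An unlabelled methylene group links the ether oxygen to C10. New at the end: a vinyl ether and an aldehyde, in one open chain. Gone: the epoxide and the ring of five.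

What about the other drawing? `[H]/N=[C:7](/[NH2:2])[CH:15](N)/[CH:8]=[CH:1]/C>>C[CH2:1]/[CH:8]=[CH:15]/N.N=[C:7]=[NH:2]`. I call this the second reaction. The reactant is `[H]/N=[C:7](/[NH2:2])[CH:15](N)/[CH:8]=[CH:1]/C`. It is an open chain. C7 is an amidine carbon: a double bond to an imine nitrogen, a single bond to N2. N2 is an amino nitrogen and carries H2. C7 is joined to C15. C15 bears an amino group of its own and is joined to C8. C8 and C1 share a double bond. C1 carries a methyl group.

Now the changes here. N2-H2 breaks. C1-H2 forms. The hydrogen goes from nitrogen to the end carbon of the alkene. C15-C7 breaks. I count again: one bond forms, two bonds break. C7-N2 rises to a double bond. C15-C8 rises to a double bond. C8-C1 drops to a single bond. The carbon-carbon double bond has moved one place along the chain. At the transition state the reacting atoms form a ring of six atoms. I walk round it: C1, H2, N2, C7, C15, C8. The products are `C[CH2:1]/[CH:8]=[CH:15]/N` and `N=[C:7]=[NH:2]`. One is an enamine: the amino group on C15, the double bond to C8, an ethyl group that starts at C1. The other is a carbodiimide: C7 with a double bond to each nitrogen.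

Now side by side, without labels. Both reactions move a hydrogen onto a carbon. Both break a carbon-carbon bond. Both end with new double bonds. In the first reaction the hydrogen leaves a carbon; in the second reaction it leaves a nitrogen. The first reaction's heteroatoms are oxygens; the second reaction's are nitrogens. The first reaction starts from rings and opens them; the second reaction starts from an open chain. The first reaction breaks a carbon-oxygen bond; the second reaction breaks no bond between carbon and a heteroatom. Much else differs too.

What do I keep in mind for the energies? The second reaction turns one molecule into two, the first reaction one into one; in both a hydrogen is among the atoms whose bonds form or break.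

Now I need energies, and a convention for them. Each barrier is counted from the minimum at the reactant end of the path; all stand at ωB97M-V/def2-TZVP on geometries from B3LYP-D3(BJ)/def2-SVP in the gas phase. The frequencies at B3LYP-D3(BJ)/def2-SVP give the zero-point and thermal terms; the temperature is 298.15 K. The barrier of the first reaction, kind by kind, in kcal/mol: 63.0 (electronic energy), 58.6 (with zero-point energy), 58.7 (enthalpy), 58.5 (free energy, harmonic, 1 atm), 58.5 (free energy, low modes after Grimme, 1 M). From electronic energy to free energy, the second reaction's barrier in kcal/mol reads 61.9, 56.4 (zero-point energy added), 56.4 (enthalpy), 57.0 (free energy, harmonic, 1 atm), 56.6 (free energy, low modes after Grimme, 1 M).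

How does zero-point energy act on each barrier? Zero-point energy shifts the second reaction's barrier by -5.5 kcal/mol and the first reaction's by -4.4 kcal/mol; 1.1 kcal/mol lies between the two steps, and the lower one is the second reaction's. And the step from enthalpy to free energy? Going from enthalpy to free energy (harmonic, 1 atm) moves the first reaction's barrier by -0.2 kcal/mol and the second's by +0.6 kcal/mol: about the same step in both. Where does each zero-point step stand among other computed reactions? -4.4 kcal/mol is the first reaction's zero-point step; the 5,363 computed reactions in which one molecule stays one have a median of -2.2 kcal/mol, with the first tenth at -3.9 kcal/mol and the last at -0.9 kcal/mol: it lies below the first. The second reaction's zero-point step, -5.5 kcal/mol, lies between the first and the last tenth of the 1,588 computed reactions in which one molecule ends as more: median -4.2 kcal/mol, first and last tenth -6.1 kcal/mol and -2.3 kcal/mol. What does the change of standard state do? A move of the standard state from 1 atm to 1 M changes neither free-energy barrier: one species goes in and one saddle point comes out in each reaction. How does the gap between the two barriers read at both ends of the ladder? Counted as the first reaction's barrier less the second's, the gap is +1.1 kcal/mol in electronic energy and +1.9 kcal/mol in free energy (low modes after Grimme, 1 M): it has moved by less than 1.0 kcal/mol. Is this order of the two zero-point steps common among such pairs? As in 73 of 100 pairs of this kind, the reaction whose molecule ends as more has the lower zero-point step.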